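Exam question: trace the step below along its path, from the reactant end to the product end, and say which bonds change, in what sequence, and how high the barrier stands.

At the reactant end stand the two partners, and the labelled reaction is `N#CCC[C:9](CCC#N)=[O+:5][O-:3].[NH3:8]>>N#CCC[C:9](CCC#N)([O:5][OH:3])[NH2:8]`. As drawn, from left to right, this step is an addition of an N-H bond across a carbonyl oxide. In `N#CCC[C:9](CCC#N)=[O+:5][O-:3]`, C9 carries two identical chains, each made of two methylene groups and a terminal cyano group, and a double bond to O5. O5 bears a formal positive charge and is joined to O3, which bears a formal negative charge. `[NH3:8]` supplies N8 and H8.

Comparing the two sides of the arrow, C9-N8 forms, O3-H8 forms, N8-H8 breaks and C9-O5 drops to a single bond. H8 therefore ends on O3, and C9 ends with four single bonds, to the two chains, to N8 and to O5. The product `N#CCC[C:9]([NH2:8])(CCC#N)[O:5][OH:3]` thus holds N8 and O5 on the same carbon, C9, and O5 stays joined to O3.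

The path can now be followed with numbers. Throughout, energies are given in electronic energy at B3LYP-D3(BJ)/def2-SVP in the gas phase and a barrier is counted from the complex of the two partners, unless something else is named. Likewise, charges are IAO charges and bond orders are Wiberg bond orders in the IAO basis.

Where does the transition state lie? The transition state lies at 33% of the stretch of the path in which the bonds change. The bonds to look at there are C9-N8, O3-H8 and N8-H8. 33% of the way along the stretch of the path in which the bonds change, the electronic energy at B3LYP-D3(BJ)/def2-SVP in the gas phase lies 2.5 kcal/mol above the complex of the two partners; C9-N8 measures 2.05 Å (bond order 0.38), O3-H8 measures 1.96 Å (0.08), N8-H8 measures 1.04 Å (0.83). The climb to the transition state comes out as a 2.5 kcal/mol barrier at B3LYP-D3(BJ)/def2-SVP in the gas phase, in electronic energy, above the complex of the two partners. Beside it stands a 3.3 kcal/mol barrier at ωB97M-V/def2-TZVP//B3LYP-D3(BJ)/def2-SVP in the gas phase, in electronic energy, above the complex of the two partners.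

How far have the three bonds come at that place? Early or late is judged here by the bond orders: on average the three forming and breaking bonds have come 17% of their way at the transition state (early under 40%, late over 60%), which makes it early; the place on the way, in per cent of the stretch, is a second measure. Which of the two new bonds has come further there? At the transition state, C9-N8 is further along than O3-H8. How does N8-H8 stand against these two? C9-N8 is further along than N8-H8 at the transition state, and N8-H8 and O3-H8 are about equally far along at the transition state.

Do the bonds change together or one after the other? Along the path C9-N8 changes before O3-H8. Along the path N8-H8 lags behind C9-N8, and along the path O3-H8 and N8-H8 change together. On the same stretch, C9-N8 reaches half of its change at 48% of the stretch of the path in which the bonds change, while O3-H8 reaches half of its change at 77% of that stretch. Along the path the bonds change in one stage.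

The atom to watch next is H8, with its bonds to N8 and O3. 75% of the way along the stretch of the path in which the bonds change, the electronic energy at B3LYP-D3(BJ)/def2-SVP in the gas phase lies 7.1 kcal/mol below the complex of the two partners; C9-N8 measures 1.61 Å (bond order 0.83), O3-H8 measures 1.44 Å (0.35), N8-H8 measures 1.21 Å (0.55). The point at 75% of that stretch is not the path's end: its energy stands 24.9 kcal/mol above the minimum at the product end of the path. The step has a -32.0 kcal/mol reaction energy at B3LYP-D3(BJ)/def2-SVP in the gas phase, in electronic energy, between the minima at the two ends of the path.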